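`CC(C)(C)/[CH:4]=[CH:9]\[CH2:3][SiH3:5]>>CC(C)(C)[C@@H:4]([CH:9]=[CH2:3])[SiH3:5]`

`c1ccc(/[CH:4]=[CH:9]\[CH2:3][SiH3:5])cc1>>c1ccc([C@H:4]([SiH3:5])[CH:9]=[CH2:3])cc1`

Read from left to right, both reactions drawn here are of one class: each is a 1,3-silyl shift of an allylsilane.

What stays the same in both reactions is the reacting frame. Each reactant is a silane whose silicon, Si5, carries three hydrogens and is bonded to the methylene carbon C3. C3 is bonded to C9, and C9 is joined by a double bond to C4, with C3 and the group on C4 drawn cis across that double bond. The bond Si5-C4 forms and the bond Si5-C3 breaks, so the silyl group passes to the opposite end of the three-carbon chain. C3-C9 rises to a double bond and C9-C4 drops to a single bond. The one group that is changed sits on C4. In the tert-butyl member it is a tert-butyl group, attached through a carbon that bears three methyl groups; in the phenyl member it is a phenyl ring, attached through one carbon of the six-membered ring. C4 is a reacting atom, the one that receives Si5, and the changed group stands directly on it. In each product, C4 is a stereocentre bonded to one hydrogen, the silyl group, the changed group and a vinyl group made up of C9 and the terminal methylene C3.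

The level and the medium stay the same throughout: B3LYP-D3(BJ)/def2-SVP, in the gas phase; either member's barrier starts from the reactant at its lowest located minimum; both kinds of energy rest on the geometries computed at B3LYP-D3(BJ)/def2-SVP, and the harmonic frequencies are computed there too; no lower barrier is named where the two lie within 1.0 kcal/mol; for the free energies every molecule counts as an ideal gas at 1 atm and 298.15 K.

In electronic energy, the tert-butyl member has a barrier of 52.3 kcal/mol and the phenyl member one of 48.6 kcal/mol: the phenyl member has the lower barrier, by 3.7 kcal/mol.

In free energy the calculation gives 52.2 kcal/mol for the tert-butyl member and 48.3 kcal/mol for the phenyl member; between the two lies a gap of 3.9 kcal/mol, the phenyl member being the lower.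

Between electronic energy and free energy the two barriers move by -0.1 kcal/mol (the tert-butyl member) and -0.3 kcal/mol (the phenyl member); the gap, the phenyl member's barrier less the tert-butyl member's, goes from -3.7 kcal/mol to -3.9 kcal/mol: a move of 0.2 kcal/mol.

Taking the counted pairs of the class together, 245 pairs of 186 reactions, barriers move by 0.4 kcal/mol in the median, gaps by 0.3 kcal/mol, each taken without its sign; in eight of ten pairs the gap moves by 0.6 kcal/mol at most; 158 of the pairs have a gap that is called in electronic energy: in free energy the order is kept in 145 of these, turned round in none and too close to call in 13; this pair is among those counted.

If a further pair of this class is in question, the gap in free energy is estimated as the gap in electronic energy, plus or minus 0.6 kcal/mol in eight cases of ten; a single barrier moves further, though by less than twice as much: 0.4 kcal/mol in the median against 0.3 kcal/mol; none of these numbers says how accurate the harmonic treatment is.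

The gap of this pair moves by 0.2 kcal/mol, which lies within the 0.6 kcal/mol that covers eight cases of ten; the pair's order holds: the phenyl member has the lower barrier in electronic energy and in free energy.

How often such an estimate holds was counted on some computed cases of the class; for further cases it may hold less often.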